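What has to be known before an energy means anything? To begin with, what sits at the reacting atoms. The step as drawn is `C1C[C:8](=[CH2:4])[C:6]1=[CH2:3].CC(=O)[C:1]#[CH:9]>>CC(=O)[C:1]1=[CH:9][CH2:3][C:6]2=[C:8](CC2)[CH2:4]1`. In `[CH2:3]=[C:6]1CC[C:8]1=[CH2:4]` the atoms C3 and C4 are methylene ends, doubly bonded to the ring carbons C6 and C8. Those two ring carbons are neighbours in a four-membered ring. In `[CH:9]#[C:1]C(C)=O` the atoms C1 and C9 are the alkyne carbons: C9 bears a hydrogen and C1 bears the acetyl group.

Which bonds must change? C3-C9 and C4-C1 form. C3-C6 and C8-C4 drop to a single bond, and C6-C8 rises to a double bond. In the product C1 and C9 are joined by a double bond.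

As drawn, from left to right, this step is a Diels-Alder reaction with an alkyne as the dienophile.

Turning an acyl group about its bond to the alkyne carbon can give more than one saddle point, and this record holds one, so its barrier is not shown to be the lowest; in a check of twelve reactions of ester and ketone alkynes (b3lyp-d3bj with def2-svp, three starts each, one group turned) two or three were found, the next about as high as the lowest on ten.

What could be said from the structures alone? The forecaster reasoned that the small ring kept the diene in the reacting arrangement at no conformational price. It reasoned that the acetyl group made the alkyne electron-poor and well matched to the diene. The barrier should then lie clearly below that of an unactivated pairing of diene and alkyne. For the energy of the whole step, the forecaster reasoned that two pi bonds would become two sigma bonds, and that this would make the step strongly downhill. It argued that the double bond inside the four-membered ring would eat part of that gain. An alkyne as partner should give somewhat more than an alkene.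

So how high is the barrier, and what does that height refer to? A convention comes before any figure: unless something else is named, barriers are counted from the separated molecules and given in electronic energy, in the gas phase, at ωB97M-V/def2-TZVP//B3LYP-D3(BJ)/def2-SVP. The calculation finds a barrier of 18.3 kcal/mol at ωB97M-V/def2-TZVP//B3LYP-D3(BJ)/def2-SVP in the gas phase, in electronic energy, above the separated molecules.

The blind forecast of 16.0 kcal/mol for the barrier in electronic energy above the separated molecules at ωB97M-V/def2-TZVP//B3LYP-D3(BJ)/def2-SVP in the gas phase turned out 2.3 kcal/mol too low.

From where else can the count begin? The two partners can also sit together as a complex, and the same saddle point then shows a barrier of 23.2 kcal/mol at ωB97M-V/def2-TZVP//B3LYP-D3(BJ)/def2-SVP in the gas phase, in electronic energy, above the complex of the two partners.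

What does the choice of method do to the figure? One set of structures, the saddle point and the minima on both sides as optimised at B3LYP-D3(BJ)/def2-SVP, gives a barrier in electronic energy above the separated molecules in the gas phase of 11.4 kcal/mol at B3LYP-D3(BJ)/def2-SVP, 16.2 kcal/mol at M06-2X/6-311+G(d,p), 15.1 kcal/mol at M06-2X/6-31G(d), 16.2 kcal/mol at ωB97X-D/def2-SVP and 18.3 kcal/mol at ωB97M-V/def2-TZVP. How far does each alternative stand from the level of the geometry? Set against B3LYP-D3(BJ)/def2-SVP, M06-2X/6-31G(d)//B3LYP-D3(BJ)/def2-SVP raises the barrier, counted from the separated molecules, by 3.7 kcal/mol; both barriers are in electronic energy in the gas phase. Then, set against B3LYP-D3(BJ)/def2-SVP, M06-2X/6-311+G(d,p)//B3LYP-D3(BJ)/def2-SVP raises the barrier, counted from the separated molecules, by 4.8 kcal/mol; both barriers are in electronic energy in the gas phase. The remaining comparison reads alike in form: set against B3LYP-D3(BJ)/def2-SVP, ωB97X-D/def2-SVP//B3LYP-D3(BJ)/def2-SVP raises the barrier, counted from the separated molecules, by 4.8 kcal/mol; both barriers are in electronic energy in the gas phase.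

Does a surrounding medium move anything? Take toluene: the barrier, counted from the separated molecules, moves by 0.1 kcal/mol on the way from the gas phase into a conductor-like polarizable continuum model of toluene, at B3LYP-D3(BJ)/def2-SVP, in electronic energy: the two values count as about the same. With the second toluene model, the barrier, counted from the separated molecules, moves by 0.1 kcal/mol on the way from the gas phase into the SMD (solvation model based on density) continuum model of toluene, at B3LYP-D3(BJ)/def2-SVP, in electronic energy: the two values count as about the same. Now acetonitrile: the barrier, counted from the separated molecules, moves by 0.0 kcal/mol on the way from the gas phase into a conductor-like polarizable continuum model of acetonitrile, at B3LYP-D3(BJ)/def2-SVP, in electronic energy: the two values count as about the same. With the second acetonitrile model, the barrier, counted from the separated molecules, moves by 0.3 kcal/mol on the way from the gas phase into the SMD (solvation model based on density) continuum model of acetonitrile, at B3LYP-D3(BJ)/def2-SVP, in electronic energy: the two values count as about the same.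

Where does the step lead? The path ends with a -60.0 kcal/mol reaction energy at ωB97M-V/def2-TZVP//B3LYP-D3(BJ)/def2-SVP in the gas phase, in electronic energy, between the minima at the two ends of the path. The geometry's own level shows a -60.4 kcal/mol reaction energy at B3LYP-D3(BJ)/def2-SVP in the gas phase, in electronic energy, between the minima at the two ends of the path. The step has a -66.6 kcal/mol reaction energy at ωB97M-V/def2-TZVP//B3LYP-D3(BJ)/def2-SVP in the gas phase, in electronic energy, between the separate, relaxed molecules of the two sides. As for the energy of the whole step, the blind forecast of -50.0 kcal/mol for the reaction energy in electronic energy between the separate, relaxed molecules of the two sides at ωB97M-V/def2-TZVP//B3LYP-D3(BJ)/def2-SVP in the gas phase turned out 16.6 kcal/mol too high.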